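`[NH:8]=[CH2:2].C=C(C)[CH:1]([OH:7])[C:3](=C)C`

On C1 of the secondary alcohol in `[NH:8]=[CH2:2].C=C(C)[CH:1]([OH:7])[C:3](=C)C>>C=C(C)[CH:1]=[O:7].C=[C:3](C)[CH2:2][NH2:8]` sit a hydroxyl group, a hydrogen and two isopropenyl groups; C3 is the attachment carbon of one of these, and it bears a methyl group and a doubly bonded methylene end. By its class are meant the steps of two public data sets, computed anew, that share its pattern of bonds formed, broken and changed in order between the same elements. The alcohol's chain of five carbons has C1 at its middle, with a methyl group on each of its two inner alkene carbons. The oxygen O7 is bonded to C1 and to H7, and it bears nothing else. The partner is methanimine: C2 bears two hydrogens and is doubly bonded to N8, which bears one hydrogen, and neither atom carries any further group. Neither molecule contains a ring as drawn, and neither carries a formal charge.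

Two bonds form and two break in this step. C3-C1 breaks and C2-C3 forms: the isopropenyl group that C3 belongs to passes from the alcohol carbon to the carbon of methanimine, and the alcohol's carbon framework is cut into two fragments. H7-O7 breaks and N8-H7 forms: the hydroxyl hydrogen passes from oxygen to nitrogen. At the saddle point the reacting atoms C1, C3, C2, N8, H7 and O7 form a ring of six atoms. The double bond from C3 to its methylene end stands on both sides of the arrow, and the methyl group stays on C3. C1-O7 rises to a double bond: in the new aldehyde, methacrolein, C1 bears one hydrogen and the other isopropenyl group. C2-N8 drops to a single bond: in the new primary amine, N8 bears two hydrogens, the former H7 among them, and C2 bears two hydrogens and C3.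

On geometries from B3LYP-D3(BJ)/def2-SVP throughout: electronic energies in the gas phase, with barriers from the separated molecules. 46.8 kcal/mol at M06-2X/def2-TZVP, 48.5 kcal/mol at ωB97M-V/def2-TZVP: this step's barrier moves by +1.7 kcal/mol between the two. For that change the class's median is +0.6 kcal/mol over 130 steps computed alike; eight of ten lie between -0.6 kcal/mol and +1.4 kcal/mol; this step lies over the upper end of that span. The barrier at M06-2X/def2-TZVP with the class's median added came within 1.2 kcal/mol of the barrier at ωB97M-V/def2-TZVP in eight of ten or more of these steps: allow for as much on a next step of the class. For this step the sum is 47.4 kcal/mol and the barrier at ωB97M-V/def2-TZVP 48.5 kcal/mol: 1.1 kcal/mol apart, within the allowance; the allowance is the longer of the span's two sides, so a step beyond the span's nearer end can still lie within the allowance; taken as it is, the barrier at M06-2X/def2-TZVP misses that at ωB97M-V/def2-TZVP by 1.7 kcal/mol; this step is one of the 130 steps counted.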